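Two bonds have to be made in `[CH:7]#[N+:1][NH-:4].CS(=O)(=O)[C:2]#[N:8]>>CS(=O)(=O)[c:2]1[nH:4][n:1][cH:7][n:8]1`: C7-N8 forms and N4-C2 forms, and no bond breaks outright. C7-N1 and N8-C2, each drawn triple in its reactant, lose that triple character and remain as ring bonds between the same atoms. One reactant is the parent nitrile imine, a chain of three atoms: C7 carries one hydrogen and is triply bonded to N1, N1 bears the formal positive charge, and N4 carries one hydrogen and the formal negative charge. Hydrogen is the sole substituent at each end of this chain. The other reactant is methanesulfonyl cyanide: the cyano carbon C2 stands directly on the sulfur of the methylsulfonyl group, and the cyano nitrogen N8 is terminal. What is new in the product is a five-membered ring of three nitrogens and two carbons, closed through N4 and N8, in which C2 bears the sulfonyl group and both N4 and C7 bear their hydrogens.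

We have computed 55 reactions of this reaction's class ourselves and counted them into a card (the numbers of one class's reactions, counted together); as drawn, each of them is a 1,3-dipolar cycloaddition of a nitrile imine to a nitrile; all of them pair a nitrile imine with a nitrile whose cyano group stands on a saturated carbon or an aromatic ring, a cyanoformate ester, a carbamoyl cyanide, a sulfonyl cyanide, or an N,N-disubstituted cyanamide. The level is ωB97M-V/def2-TZVP//B3LYP-D3(BJ)/def2-SVP in the gas phase, the energies are electronic, and a barrier counts from the separated molecules. The card's barriers: median 5.7 kcal/mol; eight in ten from 2.1 kcal/mol to 8.5 kcal/mol. Estimating each member by the median of all the others gives a mean absolute error of 2.3 kcal/mol, and 47% of the members come out within two kcal/mol. Without this reaction in the count the card's median, its estimate, is 5.8 kcal/mol. This reaction's barrier from the calculation itself is 1.2 kcal/mol. This reaction's barrier falls under the lower end of the span of eight of ten of the card's barriers. 4.6 kcal/mol too high: so the estimate came out, a miss larger than the card's mean error of 2.3 kcal/mol. At the saddle point, eight of ten of the card's reactions show C7-N8 at 1.96 Å to 2.38 Å; estimate 2.11 Å, calculation 2.43 Å; eight of ten of the card's reactions show N4-C2 at 2.14 Å to 2.70 Å; estimate 2.34 Å, calculation 2.06 Å. Of the two forming bonds the estimate makes N4-C2 the longer; in the calculation it is C7-N8: the wrong way round.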